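The ring in which the bonds change holds six atoms at the transition state of this step: `C[CH:6]([NH2:4])[CH2:3]N/[C:1](N)=[N:7]\N>>[H]/[N:4]=[CH:6]\C.N[NH:7][C:1]1(N)N[CH2:3]1`. Going round it, the atoms are C1, C3, C6, N4, H4 and N7.

Start from the drawn reactant. C6 carries a methyl group and the amino nitrogen N4, and it is joined to the methylene carbon C3. C3 reaches C1 through a nitrogen. C1 has an amino group and a double bond to N7, and N7 carries an amino group of its own. Two bonds form and two break. C3-C1 forms and N7-H4 forms. C6-C3 breaks and N4-H4 breaks. C6-N4 rises to a double bond, and C1-N7 drops to a single bond. The fragment holding C6 and N4 leaves as `[H]/N=C\C`. The remainder ends as `N[NH:7][C:1]1(N)[CH2:3]N1`, where the new C3-C1 bond closes a three-membered ring of C1, C3 and the nitrogen between them.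

Anyone planning a route has two plain questions here. How high is the barrier for this reshuffling? And how far does that number differ from one level of theory to another?

The saddle point and the minima on both sides were optimised at B3LYP-D3(BJ)/def2-SVP. Every other level below is a single point on those same structures. What follows is electronic energy at B3LYP-D3(BJ)/def2-SVP in the gas phase wherever nothing else is named, with each barrier counted from the minimum at the reactant end of the path. The calculation gives this step an 80.0 kcal/mol barrier in electronic energy above the minimum at the reactant end of the path at B3LYP-D3(BJ)/def2-SVP in the gas phase. The step also carries a reaction energy of 44.2 kcal/mol in electronic energy between the minima at the two ends of the path at B3LYP-D3(BJ)/def2-SVP in the gas phase.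

Now keep the structures and change the level. What does B3LYP/def2-SVP make of the step? The answer is an 82.0 kcal/mol barrier in electronic energy above the minimum at the reactant end of the path at B3LYP/def2-SVP//B3LYP-D3(BJ)/def2-SVP in the gas phase. The two ends of the path come with a reaction energy of 41.2 kcal/mol in electronic energy between the minima at the two ends of the path at B3LYP/def2-SVP//B3LYP-D3(BJ)/def2-SVP in the gas phase. Set against B3LYP-D3(BJ)/def2-SVP, B3LYP/def2-SVP//B3LYP-D3(BJ)/def2-SVP raises the barrier, counted from the minimum at the reactant end of the path, by 2.0 kcal/mol, both in electronic energy in the gas phase.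

What about M06-2X/def2-TZVP, on those same structures? Here the step has an 84.5 kcal/mol barrier in electronic energy above the minimum at the reactant end of the path at M06-2X/def2-TZVP//B3LYP-D3(BJ)/def2-SVP in the gas phase. For the two ends, the figure is a reaction energy of 41.5 kcal/mol in electronic energy between the minima at the two ends of the path at M06-2X/def2-TZVP//B3LYP-D3(BJ)/def2-SVP in the gas phase. Set against B3LYP-D3(BJ)/def2-SVP, M06-2X/def2-TZVP//B3LYP-D3(BJ)/def2-SVP raises the barrier, counted from the minimum at the reactant end of the path, by 4.5 kcal/mol, both in electronic energy in the gas phase.

One level remains. Its figure for the saddle point is an 85.3 kcal/mol barrier in electronic energy above the minimum at the reactant end of the path at ωB97M-V/def2-TZVP//B3LYP-D3(BJ)/def2-SVP in the gas phase. Its figure for the two ends is a reaction energy of 41.8 kcal/mol in electronic energy between the minima at the two ends of the path at ωB97M-V/def2-TZVP//B3LYP-D3(BJ)/def2-SVP in the gas phase. Set against B3LYP-D3(BJ)/def2-SVP, ωB97M-V/def2-TZVP//B3LYP-D3(BJ)/def2-SVP raises the barrier, counted from the minimum at the reactant end of the path, by 5.3 kcal/mol, both in electronic energy in the gas phase.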